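Which bonds have to be made and broken is read off the labels on the atoms of `[BH3-:6][NH3+:4].COC[N:5]=[C:1](C)C>>[BH2:6][NH2:4].COC[NH:5][CH:1](C)C`. The step drawn here, read from left to right, is a transfer of two hydrogens from an amine borane to an imine. H4-N5 and H6-C1 are the new bonds on the product side, while H4-N4 and B6-H6 are gone. On the left stands the amine borane, in which B6 bears three hydrogens and a formal negative charge, and N4 bears three hydrogens and a formal positive charge. Its partner is the imine, in which C1 bears two methyl groups and is double-bonded to N5, and N5 carries a methoxymethyl group. C1-N5 drops to a single bond. On the right, `[BH2:6][NH2:4]` has two hydrogens on B6, two on N4 and no formal charges. The other product is the amine `COC[NH:5][CH:1](C)C`, in which N5 and C1 each bear one hydrogen. By reaction energy is meant the difference between the separate, relaxed molecules of the two sides; one set of geometries, optimised at B3LYP-D3(BJ)/def2-SVP, serves both levels; the energies are electronic, in the gas phase. The reaction energy of this step is -29.1 kcal/mol at B3LYP-D3(BJ)/def2-SVP, -27.5 kcal/mol at B3LYP-D3(BJ)/def2-TZVP, a shift of +1.6 kcal/mol. Over 127 counted steps of this class, the same change of level shifts the reaction energy by +1.1 kcal/mol in the median, by +0.5 kcal/mol to +1.8 kcal/mol in eight of ten; among those counted, this step lies inside that span. Given a further step of the class, the reaction energy at B3LYP-D3(BJ)/def2-TZVP is estimated as the one at B3LYP-D3(BJ)/def2-SVP plus 1.1 kcal/mol, give or take 0.7 kcal/mol, as far as that span reaches from the median; the margin is on the shift between the two levels alone, not on how accurate either level is. For this step the rule yields -29.1 kcal/mol plus 1.1 kcal/mol, that is -28.0 kcal/mol; the value computed at B3LYP-D3(BJ)/def2-TZVP is -27.5 kcal/mol; the two values lie 0.5 kcal/mol apart, inside the margin.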